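Let us start with what the forecaster could see and what stayed hidden from it. It had the two drawn structures, the product, the list of bonds that change, and the level and medium. It had no number from the calculation. On the board we write `CC[C:8]#[N+:6][O-:4].CS[CH:9]=[CH2:3]>>CC[C:8]1=[N:6][O:4][C@@H:9](SC)[CH2:3]1`, and we name the pieces: partner A is `CC[C:8]#[N+:6][O-:4]`, which bears O4, N6 and C8, and partner B is `[CH2:3]=[CH:9]SC`, which bears C3 and C9. Reading the drawing only, C8-C3 forms and O4-C9 forms, so a ring closes in the product, and the methylthio group ends up on C9, next to the ring oxygen.

Now the reasoning. The forecaster thought of the methylthio group as a donor that would push up the occupied frontier orbital of the alkene. It reasoned that this orbital should talk mainly to the carbon end of the dipole. The forecaster judged the terminal carbon of the alkene to be its most nucleophilic site, so it expected the carbon-carbon contact to be the tighter of the two at the saddle point. The oxygen end was thought to be the less reactive terminus toward such an alkene, and the carbon-oxygen contact was expected to stay longer. For the height of the climb, the forecaster reasoned that the sulfur donor should help a little, while it thought that conjugation between sulfur and the double bond would have to be given up. It expected these two effects to offset each other in part. The forecaster argued that making two sigma bonds and a ring should release a great deal of energy, so the saddle point should come early on the way.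

We turn to the optimised saddle point, where the reacting atoms form a ring of five atoms. For the carbon-carbon contact the geometry shows C8-C3 at 2.16 Å at the transition state. The forecast of 2.15 Å for C8-C3 is 0.01 Å shorter than the calculated value and counts as a hit. On the oxygen side we find O4-C9 at 2.53 Å. As to that distance, the forecast of 2.35 Å for O4-C9 is 0.18 Å shorter than the calculated value.

Next we ask how high the saddle point stands, and for that we need a convention: the level is ωB97M-V/def2-TZVP//B3LYP-D3(BJ)/def2-SVP in the gas phase and the energies are given in electronic energy, unless something else is named; a barrier is counted from the separated molecules. The calculation gives a barrier in electronic energy above the separated molecules at ωB97M-V/def2-TZVP//B3LYP-D3(BJ)/def2-SVP in the gas phase that comes to 11.3 kcal/mol. On the height: the blind forecast of 12.0 kcal/mol for the barrier in electronic energy above the separated molecules at ωB97M-V/def2-TZVP//B3LYP-D3(BJ)/def2-SVP in the gas phase lies 0.7 kcal/mol over the calculated value and counts as a hit.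

What remains is where on the path this point sits. For the bookkeeping, the charges are IAO charges and the bond orders are of Wiberg's kind, in the IAO basis, at B3LYP-D3(BJ)/def2-SVP. In those terms, on average the two forming bonds stand at 25% of their change in bond order at the transition state. Concerning the position, the blind forecast that the transition state would be early holds: the saddle point is early.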